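In `C[C:6]1=[CH:8][CH2:3][CH2:7][CH:4]=[C:9]1C=O.C[C:12]#[C:5]C>>C[c:6]1[cH:8][cH:3][cH:7][cH:4][c:9]1C=O.C/[CH:12]=[CH:5]\C`, a methyl group sits on each of the alkyne carbons C12 and C5, and the ring carbons C3 and C7 are neighbouring methylene groups, with the alkene carbon C8 bonded to C3 and the alkene carbon C4 bonded to C7. The step drawn here, read from left to right, is a transfer of two hydrogens from a cyclohexadiene to an alkyne, drawn as one step. The cyclohexadiene `C[C:6]1=[CH:8][CH2:3][CH2:7][CH:4]=[C:9]1C=O` has its double bonds at C6-C8 and C4-C9; C6 and C9 are bonded to each other, C6 carries a methyl group and C9 a formyl group. The alkyne `C[C:12]#[C:5]C` has a triple bond between C12 and C5. On the product side stand `C[c:6]1[cH:8][cH:3][cH:7][cH:4][c:9]1C=O`, a benzaldehyde with the methyl group ortho to the formyl group, and `C/[CH:12]=[CH:5]\C`, an alkene with its two methyl groups cis as drawn. Two bonds are new, H3-C12 and H7-C5, and two are gone, H3-C3 and C7-H7: H3 passes from C3 to C12, and H7 passes from C7 to C5. C12 and C5 each carry one hydrogen and one methyl group in the alkene, where C12-C5 is a double bond. C3-C7, C3-C8 and C7-C4 gain double-bond character, and C6-C8 and C4-C9, drawn double in the cyclohexadiene, are bonds of the benzene ring in the product. Each reaction energy is taken between the separate, relaxed molecules of the two sides; the energies are electronic, in the gas phase; the geometries come from B3LYP-D3(BJ)/def2-SVP and stay the same at both levels. From B3LYP-D3(BJ)/def2-SVP to ωB97M-V/def2-TZVP this step's reaction energy goes from -47.0 kcal/mol to -42.6 kcal/mol; the shift is +4.4 kcal/mol. Within the class, over 46 counted steps, the same change of level shifts the reaction energy by +4.2 kcal/mol in the median, by +3.3 kcal/mol to +5.3 kcal/mol in eight of ten; among those counted, this step lies inside that span. For a further step in this class, add 4.2 kcal/mol to the value at B3LYP-D3(BJ)/def2-SVP, and the result estimates that step's reaction energy at ωB97M-V/def2-TZVP, usually to within 1.1 kcal/mol, as far as that span reaches from the median; such a margin covers the move from one level to the other and says nothing of the error left at the second. Worked on this step, -47.0 kcal/mol plus 4.2 kcal/mol makes -42.8 kcal/mol, against -42.6 kcal/mol at ωB97M-V/def2-TZVP, 0.2 kcal/mol away, inside the margin; if the 4.2 kcal/mol is left out, the gap comes to 4.4 kcal/mol.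

How often such an estimate holds was counted on some computed cases of the class; for further cases it may hold less often.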